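The forecaster thought at once of a cyano group that walks from one end of a three-atom chain to the other. The reactant is `[H]/[N:3]=[CH:6]/[C:2](=C)[C:9]#N` and the product is `C=[C:2]=[CH:6][NH:3][C:9]#N`. As drawn, C9 is the carbon of the cyano group; it sits on C2 in the reactant and on N3 in the product, and C6 lies between these two atoms. C2-C9 breaks and N3-C9 forms. In the drawings C2-C6 rises to a double bond and C6-N3 drops to a single bond. The reacting atoms C2, C6, N3 and C9 close a ring of four atoms at the transition state.

How high would the barrier be? The forecaster reasoned that the triple bond of the cyano group could take up electron density sideways and so support a bridged arrangement. It reasoned that C9 would be partly bonded to both ends of the chain there. The forecaster judged that a four-centre arrangement should still cost much bonding, and it expected a high barrier on that ground.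

How long would the two bonds be? The forecaster expected C2-C9 to be stretched beyond an ordinary single bond. It expected N3-C9 to be the shorter of the two, since it thought of nitrogen as the smaller atom and of the product's bond as a short one.

Where on the path would the saddle point lie? The forecaster assumed that breaking and making would be comparably advanced and that the two ends of the path would be close in energy. It concluded that the transition state should be central.

Now the geometry of the optimised saddle point, beginning with the new bond. It shows N3-C9 at 1.46 Å at the transition state, against N3-C9 at 1.33 Å at the product end of the path. The blind forecast of 1.92 Å for N3-C9 at the transition state is 0.46 Å longer than the calculated value.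

The bond to C2 comes next. The reactant minimum has C2-C9 at 1.44 Å at the reactant end of the path, and the saddle point has C2-C9 at 1.84 Å at the transition state. For this distance, the forecast of 2.02 Å for C2-C9 is 0.18 Å longer than the calculated value.

What does the climb cost? On the convention for energies, what follows is electronic energy at ωB97M-V/def2-TZVP on geometries from B3LYP-D3(BJ)/def2-SVP in the gas phase wherever nothing else is named, with each barrier counted from the minimum at the reactant end of the path. Two other functionals can be set beside it: the search for the saddle point itself yields a 71.6 kcal/mol barrier in electronic energy above the minimum at the reactant end of the path at B3LYP-D3(BJ)/def2-SVP in the gas phase. A second functional gives a 77.6 kcal/mol barrier in electronic energy above the minimum at the reactant end of the path at M06-2X/def2-TZVP//B3LYP-D3(BJ)/def2-SVP in the gas phase. The calculation finds a 77.8 kcal/mol barrier in electronic energy above the minimum at the reactant end of the path at ωB97M-V/def2-TZVP//B3LYP-D3(BJ)/def2-SVP in the gas phase. The blind forecast of 45.0 kcal/mol for the barrier in electronic energy above the minimum at the reactant end of the path at ωB97M-V/def2-TZVP//B3LYP-D3(BJ)/def2-SVP in the gas phase lies 32.8 kcal/mol under the calculated value. The product minimum stands at a reaction energy of 24.0 kcal/mol in electronic energy between the minima at the two ends of the path at ωB97M-V/def2-TZVP//B3LYP-D3(BJ)/def2-SVP in the gas phase. At this level the step is more uphill than the forecaster assumed when it put the two ends close in energy.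

How far have the bonds come at the top? A word on the measures: the bond orders are of Wiberg's kind, in the IAO basis and the charges are IAO charges, at B3LYP-D3(BJ)/def2-SVP. By these measures N3-C9 stands at 77% of its change in bond order at the transition state, while C2-C9 stands at 50% of its change in bond order. The corresponding values are a bond order of 0.92 for N3-C9 and a bond order of 0.54 for C2-C9. In bond order, making runs ahead of breaking, whereas the forecaster had assumed that the two would be comparably advanced. Over both bonds, the two forming and breaking bonds have made 64% of their change in bond order on average. On the place of the saddle point along the path, the blind forecast that the transition state would be central does not hold: this is a late transition state.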